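The forecaster could see the structures, the bonds that change, the level of theory and the medium, and it could see no number of the calculation. The reaction as drawn is `N#Cc1cc(OCc2ccnc(Cl)c2)n[c:9]([Cl:7])c1.C[S-:6]>>C[S:6][c:9]1cc(C#N)cc(OCc2ccnc(Cl)c2)n1.[Cl-:7]`. What happens here is an attack by an anion at an aromatic carbon that bears a halogen. C9 carries Cl7 and is bonded to the ring nitrogen, and S6 is the anionic sulfur of the methanethiolate. C9-S6 forms and C9-Cl7 breaks.

The forecaster reasoned that the ring nitrogen next to C9 would be the main activator. It expected the charge of the attack to fall on that nitrogen and on the ring carbons ortho and para to C9. The forecaster thought that the cyano group would accept none of that charge from its meta position, but that it would still withdraw through the framework. The forecaster assumed that the meta alkoxy group would help slightly by its inductive pull. The forecaster argued that ion-dipole contacts would bind the partners and raise a barrier counted from that arrangement. The forecaster judged that a thiolate would be a weaker nucleophile in the gas phase than an alkoxide since its charge would be diffuse. The forecaster inferred one figure for the barrier from these points. The forecaster pictured a highest point with sulfur well bonded and chlorine partly departing. C9-S6 was expected to be somewhat longer there than a normal aryl sulfide bond. The forecaster expected C9-Cl7 to be stretched since C9 should be pyramidalising and chlorine should be beginning to leave.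

A neural network potential named OrbMol v2 supplied both geometries and energies. Values are gas-phase electronic energy, counted from the complex of the two partners. The calculation yields a barrier of 3.6 kcal/mol, and the blind guess of 13.0 kcal/mol for the barrier came out 9.4 kcal/mol too high. The step as a whole carries a reaction energy of -40.2 kcal/mol, between the path's two minima, the products staying together as one complex. The start is one located arrangement of the partners, in one conformer, which need not be the lowest.

On the sulfur side the optimised structures show a C9-S6 distance of 1.75 Å at the path's product end. Against that stands C9-S6 measuring 2.52 Å at the transition state, and the guess of 2.20 Å for C9-S6 proved 0.32 Å too short. The charges and the Wiberg bond orders stem from GFN2-xTB. Turning to the partners, the methanethiolate has given up electron density at the saddle point, and the substrate has taken up electron density at the saddle point. The sulfur side has a C9-S6 bond order of 0.30 at the transition state. The bond to chlorine shows a C9-Cl7 bond order of 0.92. Its geometry begins with C9-Cl7 of length 1.74 Å at the reactant end of the path. Beside that stands C9-Cl7 measuring 1.77 Å at the transition state, and the guess of 1.98 Å for C9-Cl7 came out 0.21 Å too long. The potential imitates ωB97M-V in def2-TZVPD. The energy of the saddle point was lowered by three tenths of a kcal/mol, to agree with DFT on like steps.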